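Exam question: for the step `C/[C:1](CC#N)=[S+:9]\[O-:4].CC(=O)[C:7]#[CH:3]>>CC(=O)[C:7]1=[CH:3][C@:1](C)(CC#N)[S:9][O:4]1`, which bonds change, how high is the barrier, where does the transition state lie, and in what sequence do the new bonds form?

Answer: two bonds have to be made, C1-C3 and O4-C7, and no bond breaks outright. In the same step C1-S9 drops to a single bond and C3-C7 drops to a double bond, while S9-O4 is drawn as a single bond on both sides. As drawn, from left to right, this step is a 1,3-dipolar cycloaddition of a sulfine (a thiocarbonyl oxide) to an alkyne.

On the left, C1 carries a methyl group and a cyanomethyl group and is double-bonded to S9. S9 bears the formal positive charge, and O4, bonded to S9, bears the formal negative charge. In the alkyne, C3 carries the one hydrogen and C7 carries the acetyl group. The atoms C1 and O4 are the two ends of the chain C1, S9, O4, and the new bonds tie these ends to the alkyne carbons C3 and C7. The drawn product holds a five-membered ring whose members run C1, C3, C7, O4, S9, and it carries no formal charges. C1 is now a stereocentre, bonded to the methyl group, the cyanomethyl group, C3 and S9. C7 keeps the acetyl group and C3 keeps its hydrogen.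

For the path, the level is B3LYP-D3(BJ)/def2-SVP in the gas phase and the energies are given in electronic energy, unless something else is named; a barrier is counted from the complex of the two partners. By bond order is meant the Wiberg bond order in the IAO basis.

Where does the transition state lie? The transition state comes at 33% of the stretch of the path in which the bonds change. Judged by how far the bond changes have come, the transition state is early.

How high does it stand? The calculation gives a barrier of 18.5 kcal/mol in electronic energy above the complex of the two partners at B3LYP-D3(BJ)/def2-SVP in the gas phase. Beside it stands a barrier of 26.3 kcal/mol in electronic energy above the complex of the two partners at ωB97M-V/def2-TZVP//B3LYP-D3(BJ)/def2-SVP in the gas phase.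

What do the two new bonds look like there? At 33% of the stretch of the path in which the bonds change the electronic energy at B3LYP-D3(BJ)/def2-SVP in the gas phase is 18.5 kcal/mol above the complex of the two partners, with C1-C3 at 2.10 Å (bond order 0.40), O4-C7 at 2.34 Å (0.22).

Which of them has come further at that point? At the transition state, O4-C7 is less advanced than C1-C3.

Do the two bonds change together or one after the other? Along the path O4-C7 lags behind C1-C3. C1-C3 reaches half of its change at 39% of the stretch of the path in which the bonds change.

Then the eye goes to C1-C3 and O4-C7 once more: at 50% of the stretch of the path in which the bonds change the electronic energy at B3LYP-D3(BJ)/def2-SVP in the gas phase is 13.0 kcal/mol above the complex of the two partners, with C1-C3 at 1.84 Å (bond order 0.70), O4-C7 at 2.19 Å (0.39). O4-C7 reaches half of its change at 62% of the stretch of the path in which the bonds change.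

The same two bonds, C1-C3 and O4-C7, are the ones to read at the next point: at 99% of the stretch of the path in which the bonds change the electronic energy at B3LYP-D3(BJ)/def2-SVP in the gas phase is 35.4 kcal/mol below the complex of the two partners, with C1-C3 at 1.55 Å (bond order 0.97), O4-C7 at 1.43 Å (0.98). The point at 99% of that stretch is not the path's end: its energy stands 21.7 kcal/mol above the minimum at the product end of the path. The step has a reaction energy of -57.1 kcal/mol in electronic energy between the minima at the two ends of the path at B3LYP-D3(BJ)/def2-SVP in the gas phase. Oxidised sulfur needs a larger basis than def2-SVP. With the geometries unchanged, a better level, ωB97M-V/def2-TZVP, gives this step a reaction energy of -48.0 kcal/mol.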